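`CC[C:2]1=[CH:8][C:6](=O)[C@@H:3]1F>>CC/[C:2]([CH:8]=[C:6]=O)=[CH:3]/F`

`O=[C:6]1[CH:8]=[C:2](c2ccncc2)[C@@H:3]1F>>O=[C:6]=[CH:8]/[C:2](c1ccncc1)=[CH:3]\F`

As drawn, from left to right, either reaction is an electrocyclic ring opening of a cyclobutenone to a vinylketene.

One group separates the two structures: the ethyl member carries an ethyl group on C2, and the 4-pyridyl member carries on that same atom a pyridine ring, joined through the ring carbon across from its nitrogen. The rest of the drawing is common to both. Each reactant is a cyclobutenone, a four-membered carbon ring holding a ketone and one ring double bond. Going round the ring, C2 is double-bonded to C8, which bears a hydrogen; C8 is bonded to the carbonyl carbon C6; C6 is bonded to C3; and C3, which carries a fluorine and a hydrogen, is bonded to C2. In both reactions C6-C3 breaks and the ring opens. No new connection between atoms is made. C6-C8 rises to a double bond, C2-C3 rises to a double bond, and C8-C2 drops to a single bond. The changed group stands on C2, an atom with two ring bonds that change order, and C2 is next to C3, one end of the breaking bond. Each product is an open-chain vinylketene, with the ketene unit at C6 and C8 and a fluorine-bearing alkene carbon, C3, at the other end.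

Both members' barriers are counted from the reactant at its lowest located minimum; all barriers here are electronic energies from one level, B3LYP-D3(BJ)/def2-SVP; a gap is called only where it is larger than 1.0 kcal/mol; the energies in both media rest on the geometries optimised in the gas phase.

The ethyl member's barrier stands at 35.0 kcal/mol and the 4-pyridyl member's at 33.8 kcal/mol in the gas phase: the two lie 1.2 kcal/mol apart, and the 4-pyridyl member has the lower barrier.

In a conductor-like polarizable continuum model of toluene, the ethyl member has a barrier of 35.9 kcal/mol and the 4-pyridyl member one of 34.6 kcal/mol, a gap of 1.3 kcal/mol with the 4-pyridyl member as the lower.

With the change of medium the ethyl member's barrier moves by +0.9 kcal/mol and the 4-pyridyl member's by +0.8 kcal/mol: the gap (the 4-pyridyl member's barrier less the ethyl member's) goes from -1.2 kcal/mol to -1.3 kcal/mol and so moves by 0.1 kcal/mol.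

Among 350 counted pairs that 307 reactions of the class form, the sizes of the moves have these medians: 0.8 kcal/mol for a barrier, 0.2 kcal/mol for a gap; for eight of ten gaps the move is 0.4 kcal/mol or less; the order that is called in the gas phase, in 237 pairs, stands in the conductor-like model of toluene in 224, is turned round in none and is too close to call in 13; this pair is one of those counted.

If a further pair of this class is in question, the gap in the conductor-like model of toluene is usually found within 0.4 kcal/mol of the gap in the gas phase; the barriers themselves move at least twice as far: 0.8 kcal/mol in the median against 0.2 kcal/mol; these numbers are on the change of medium alone, not on how true the continuum model is.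

Here the gap moves by 0.1 kcal/mol, which is within the allowance of 0.4 kcal/mol; the 4-pyridyl member has the lower barrier in the gas phase and in the conductor-like model of toluene alike: the order holds.

How often such an estimate holds was counted on some computed cases of the class; for further cases it may hold less often.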